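`C1CC1[N+:8](=[CH2:3])[O-:5].FC(F)[C:1]#[CH:9]`

On the alkyne side of these four reactions, C1 bears a difluoromethyl group and C9 bears one hydrogen; on the nitrone side, C3 is a methylene end and O5 is the oxygen, both bonded to N8. With a cyclopropyl group on N8, the reaction is `C1CC1[N+:8](=[CH2:3])[O-:5].FC(F)[C:1]#[CH:9]>>FC(F)[C:1]1=[CH:9][CH2:3][N:8](C2CC2)[O:5]1`. Two bonds form, C3-C9 and O5-C1, and the reacting atoms make a ring of five atoms at the transition state in every member. C3-N8 drops to a single bond, and C9 and C1 stay joined by a double bond in the product `FC(F)C1=CCN(C2CC2)O1`, a five-membered ring.

The group that varies stands on N8, one bond from C3 and one bond from O5. The four nitrones are `[CH2:3]=[N+:8]([O-:5])C1CC1`, `[CH2:3]=[N+:8]([O-:5])CC(=O)OC`, `[CH2:3]=[N+:8]([O-:5])c1ccccc1` and `[CH2:3]=[N+:8]([O-:5])CC`, carrying cyclopropyl, (methoxycarbonyl)methyl, phenyl and ethyl. Each group joins N8 through carbon. Ethyl and (methoxycarbonyl)methyl join through a methylene carbon, and in (methoxycarbonyl)methyl that carbon bears an ester group. Cyclopropyl joins through a carbon of a three-membered ring, and phenyl through a carbon of a six-membered ring.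

The forecaster reasoned that the difluoromethyl group would make the alkyne the electron-poor partner. It reasoned that the barrier should fall as the nitrone became richer in electrons at C3 and O5. Ethyl was expected to act as a plain inductive donor that would leave the reactant unstabilised, and it should give the lowest barrier. Cyclopropyl was expected to come next, because its bent bonds might lend the reactant a conjugative stabilisation that the transition state would forfeit. The forecaster thought that the ester would deplete the nitrone by inductive withdrawal and would place that member higher still. The forecaster expected that phenyl would have the highest barrier, because conjugation with the ring should stabilise the reactant and would be partly lost as nitrogen pyramidalised.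

Turning to energies, the level here is ωB97M-V/def2-TZVP//B3LYP-D3(BJ)/def2-SVP in the gas phase and the kind of energy electronic energy, save where another is named; a barrier is measured from the complex of the two partners. For the height of the barriers, the blind forecast that the barriers would rise in the order the ethyl member, the cyclopropyl member, the (methoxycarbonyl)methyl member and the phenyl member does not hold: in rising order of the barrier in electronic energy above the complex of the two partners at ωB97M-V/def2-TZVP//B3LYP-D3(BJ)/def2-SVP in the gas phase: the phenyl member, 12.3 kcal/mol; the (methoxycarbonyl)methyl member, 14.0 kcal/mol; the ethyl member, 15.3 kcal/mol, and the cyclopropyl member, 15.5 kcal/mol, about the same. The spread across the four comes to a range of 3.2 kcal/mol between the lowest and the highest value of the barrier in electronic energy above the complex of the two partners at ωB97M-V/def2-TZVP//B3LYP-D3(BJ)/def2-SVP in the gas phase in the series.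

The next quantity to ask about is the reaction energy. In rising order of the reaction energy in electronic energy between the minima at the two ends of the path at ωB97M-V/def2-TZVP//B3LYP-D3(BJ)/def2-SVP in the gas phase: the phenyl member, -50.6 kcal/mol, and the (methoxycarbonyl)methyl member, -50.0 kcal/mol, about the same; the ethyl member, -46.9 kcal/mol; the cyclopropyl member, -45.3 kcal/mol. Does the reaction energy go along with the barrier here?

Among the four members, in every pair that differs in both, the lower barrier in electronic energy above the complex of the two partners at ωB97M-V/def2-TZVP//B3LYP-D3(BJ)/def2-SVP in the gas phase goes with the lower reaction energy between the minima at the two ends of the path; in one further pair the barrier differs though the reaction energy does not.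

Now the transition states. The bond orders are of Wiberg's kind, in the IAO basis and the charges are IAO charges, at B3LYP-D3(BJ)/def2-SVP. The transition state is early in all four members. How far have the forming bonds come? On average the two forming bonds stand at 28% of their change in bond order at the transition state of the phenyl member, and on average the two forming bonds stand at 29% of their change in bond order at the transition state of the (methoxycarbonyl)methyl member. In the remaining pair, on average the two forming bonds stand at 31% of their change in bond order at the transition state of the ethyl member, and on average the two forming bonds stand at 32% of their change in bond order at the transition state of the cyclopropyl member.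

How evenly do the two bonds change? The optimised structures show a synchronicity of 0.84 at the transition state of the cyclopropyl member and a synchronicity of 0.86 at the transition state of the phenyl member. Beside these stand a synchronicity of 0.88 at the transition state of the ethyl member and a synchronicity of 0.88 at the transition state of the (methoxycarbonyl)methyl member.

And the O5-C1 distance? The saddle points have O5-C1 measuring 2.12 Å at the transition state of the ethyl member and O5-C1 measuring 2.17 Å at the transition state of the phenyl member. Beside these stand O5-C1 measuring 2.15 Å at the transition state of the cyclopropyl member and O5-C1 measuring 2.15 Å at the transition state of the (methoxycarbonyl)methyl member.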